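Note to self, so I can rebuild this step from the drawing alone. Start at the reactant end of the path, with every bond still as drawn, and take in the whole reaction: `O=C[C:4]1=[C:1](C(F)(F)F)[C@@H:9]2CC[C@H:2]1[C:8]2=[O:7]>>O=C[C:4]1=[CH:2]CC[CH:9]=[C:1]1C(F)(F)F.[C-:8]#[O+:7]`. The step drawn here, read from left to right, is a cheletropic loss of carbon monoxide from a cyclic ketone to a diene.

The left side is one molecule, `O=C[C:4]1=[C:1](C(F)(F)F)[C@@H:9]2CC[C@H:2]1[C:8]2=[O:7]`, a bicyclic ketone with seven ring carbons. Walk the skeleton. C9 and C2 are the two bridgehead carbons, each carrying one hydrogen, and three bridges join them. The one-atom bridge is C8, the carbonyl carbon, double-bonded to O7. One two-atom bridge is C1 and C4, drawn with a double bond between them. The other two-atom bridge is a pair of methylene groups. Take C8 away and a six-membered ring remains: C4, C1, C9, the two methylenes, C2.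

Now the groups at the reacting atoms. C1 carries the trifluoromethyl group and C4 carries the formyl group, so neither alkene carbon has a hydrogen. C1 is bonded to C9 and C4 is bonded to C2. That puts the trifluoromethyl group next to one bridgehead and the formyl group next to the other, so the two bonds to C8 are not equivalent as drawn. Both bridgeheads are drawn as stereocentres.

Then the bond changes. Two bonds break, C9-C8 and C2-C8, and these are the two bonds that tie the carbonyl bridge to the rest. No pair of atoms that starts apart ends up bonded. C8 and O7 leave as carbon monoxide, `[C-:8]#[O+:7]`, with C8-O7 going from the drawn double bond to a triple bond. In the six-membered ring, three bonds change order: C9-C1 rises to a double bond, C4-C2 rises to a double bond, and C1-C4 drops to a single bond. What stays behind is the diene `O=C[C:4]1=[CH:2]CC[CH:9]=[C:1]1C(F)(F)F`. C1 still has its trifluoromethyl group and C4 its formyl group, C9 and C2 each keep their hydrogen and are now alkene carbons, and the two methylenes are untouched. The drawn stereocentres are gone.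

So, how far have these bonds come at the saddle point, and how does that place this step among its kind?

A bond's progress is the share made of its change in Wiberg bond order from end to end of the path; the energies, electronic, in the gas phase, at B3LYP-D3(BJ)/def2-SVP, count from the minimum at the reactant end of the path. This step's barrier is 32.6 kcal/mol and its reaction energy +6.6 kcal/mol. At the saddle point C9-C8 measures 2.25 Å (bond order 0.30) and C2-C8 measures 1.99 Å (bond order 0.46). At the saddle point the two breaking bonds have come 58% of their way on the mean; its class, 333 steps computed alike, has a median of 58%, with eight of ten from 56% to 60%: this step lies inside that span. Of these steps the half with a reaction energy of +28.4 kcal/mol or under has its saddle points at a median of 57%, the other half at 58%: within a point of each other: in this class the two halves do not part; this step is of the less uphill half. Three classes, computed alike and ordered by their median reaction energies, each with that median and, behind it, the median of how far the bonds have come at its saddle points: 145 steps of the kind a 1,3-dipolar cycloaddition of an azide to an alkyne: -66.6 kcal/mol, 22%; 415 steps of the kind a 1,3-dipolar cycloaddition of a nitrone to an alkene: -20.9 kcal/mol, 39%; this step's own class, 333 steps: +28.4 kcal/mol, 58%. Eight of ten or more of the steps of this step's class keep within 2 points of its median; allow for as much on a next step of the class.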